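The forecaster thought of charge the moment it saw the two structures you are about to read. Here they are, written as one reaction with labels on the reacting atoms: `C1=C[C@@H](NC(N1[C@@H]1[C@@H](O)[C@H](O)[C@@](O1)(C#C)CO)=O)[NH2+:11][C@:3]([O-:6])(OC(C)(C)C)Oc1ccccc1.[nH:1]1cccc[c:8]1=[O:10]>>c1c(O[C@@:3](OC(C)(C)C)([NH:11][C@H]2C=CN(C(N2)=O)[C@@H]2[C@H]([C@@H]([C@@](O2)(C#C)CO)O)O)[OH:6])cccc1.[n:1]1cccc[c:8]1[OH:10]`. Read the left side with me. In the substrate, N11 carries a formal plus charge and O6 a formal minus charge, and both are bonded to C3. In the pyridone, N1 bears H1 and O10 is the oxygen on C8. Compare the right side and you can list the changes yourself: O6-H1 and H11-O10 form, while N11-H11 and N1-H1 break. On the right, both partners are drawn neutral. As drawn, the step is a proton relay through 2-pyridone which converts a zwitterionic tetrahedral adduct into the neutral one.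

What did the forecaster make of that? The forecaster reasoned that charges so close together would be poorly stabilised in the gas phase. It expected the reactant to be very high in energy. Neutralising the charges should then make the step strongly downhill, and the forecaster concluded that an early, low barrier was likely. How much of a hump should be left? The forecaster pictured only a small electronic one. It thought the free energy correction should change that hump little, because the partners would be bound to each other in the reactant. It also reasoned that zero-point energy lost from two stretching modes should bring the effective barrier down further.

And the two protons? The forecaster judged that the negative O6 would be the driving force. It expected H1 to be largely past the middle, with N1-H1 substantially stretched. H11 was thought to stay closer to N11. It expected N11-H11 to be only moderately elongated, because N11 should release its proton only once O10 had gained negative charge.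

Now the calculation, and here is its setting: counting starts at the path's first minimum, with gas-phase free energy (1 atm, 298 K, low modes treated after Grimme); in that minimum the molecules form one complex. Structures and energies are those of a neural network potential, OrbMol v2. So how high is the climb? The calculation returns a 4.5 kcal/mol barrier. The blind forecast of 3.0 kcal/mol for the barrier was 1.5 kcal/mol too low. What separates the two sides of the reaction in energy? Next comes a reaction energy of 1.2 kcal/mol between the path's two minima, with the products still together as one complex. At this level and between these minima, the step is slightly uphill, so the guess that it would be strongly downhill did not hold. One arrangement and conformer of the partners was followed, and a lower one is not ruled out.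

Turn now to the geometry, and take the bonds that form. O6-H1 in the transition state, 1.34 Å, is longer than H11-O10, 1.16 Å. For comparison, the other side of the reaction offers O6-H1 measuring 1.00 Å at the path's end and H11-O10 measuring 1.00 Å at the product end of the path. One note for the next set of numbers: GFN2-xTB gave the bond orders, of Wiberg's kind. The saddle point carries a bond order of 0.30 for O6-H1 at the transition state and a bond order of 0.51 for H11-O10. Bonds at C3 and C8 belong in the same picture, with a bond order of 1.18 for C3-O6, a bond order of 0.84 for N11-C3 and a bond order of 1.26 for O10-C8. The breaking pair appears there too, with a bond order of 0.36 for N11-H11 and a bond order of 0.58 for N1-H1.

What about the proton on N11? Take H11: the calculation places N11-H11 measuring 1.04 Å at the start of the path beside an N11-H11 distance of 1.36 Å in the transition state. The forecast of 1.18 Å for N11-H11 ended up 0.18 Å too short. And the proton on N1? The same comparison gives N1-H1 of length 1.04 Å at the start of the path beside an N1-H1 length of 1.16 Å at the saddle. The guess of 1.40 Å for N1-H1 came out 0.24 Å too long. The potential approximates ωB97M-V/def2-TZVPD. The energy of the saddle point was lowered by three tenths of a kcal/mol, to agree with DFT on similar steps. The drawing leaves out a hydrogen bond from a hydroxyl hydrogen of the substrate to O10, present at all three points.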